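`CC[N:8]=[N+:4]=[N-:2].Fc1cccc([C:3]#[CH:9])c1`

The bonds to be made are N8-C9 and N2-C3, in this reaction: `CC[N:8]=[N+:4]=[N-:2].Fc1cccc([C:3]#[CH:9])c1>>CC[n:8]1[n:4][n:2][c:3](-c2cccc(F)c2)[cH:9]1`. As drawn, from left to right, this step is a 1,3-dipolar cycloaddition of an azide to an alkyne.

What are the two molecules? The azide `CC[N:8]=[N+:4]=[N-:2]` carries an ethyl group on N8, and its three nitrogens run N8, N4, N2, with the formal positive charge on N4 and the formal negative charge on N2. The alkyne `Fc1cccc([C:3]#[CH:9])c1` has a hydrogen on C9, and C3 bears a benzene ring with a fluorine meta to the alkyne.

Which atoms meet? N8, the nitrogen with the ethyl group, meets C9, the alkyne carbon with the hydrogen. N2, the terminal nitrogen, meets C3, the alkyne carbon with the aryl ring.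

What has to be broken? The drawing marks no bond as broken outright. N8-N4 and N4-N2 are drawn double in the azide, C9-C3 is drawn triple in the alkyne, and each of them links the same two atoms as a ring bond in the product.

What does the product look like? `CC[n:8]1[n:4][n:2][c:3](-c2cccc(F)c2)[cH:9]1` has a five-membered ring through N8, N4, N2, C3 and C9, with three adjacent nitrogens and two carbons.

The zero of every barrier is the separated molecules; the barriers told here are electronic energies, all at B3LYP-D3(BJ)/def2-SVP; nothing was optimised in a solvent model: the gas-phase geometries are kept, and the energy in such a model is computed on them as they are. For this step the calculation gives a barrier of 14.5 kcal/mol in the gas phase and of 15.4 kcal/mol in a conductor-like polarizable continuum model of toluene: a change of +0.9 kcal/mol. Taking the 486 counted steps of the class together, the same change of medium shifts the barrier by +1.1 kcal/mol in the median, and by +0.6 kcal/mol to +1.7 kcal/mol in eight of ten; this step belongs to those counted and lies within that span. Turning to a further step of this class, the class's rule gives that step's barrier in the conductor-like model of toluene as the one in the gas phase plus 1.1 kcal/mol; the margin that goes with the estimate is 0.6 kcal/mol, the span's greatest distance from the median; the margin takes up the spread of the shift: how near a continuum model comes to a real solvent is another matter; more than half of the median shift is margin here (0.6 kcal/mol of 1.1 kcal/mol): the direction carries to a further step, the size much less so. Worked through for this step, 14.5 kcal/mol plus 1.1 kcal/mol equals 15.6 kcal/mol, and the calculation in the conductor-like model of toluene has 15.4 kcal/mol, a distance of 0.2 kcal/mol, inside the margin; the barrier in the gas phase, left as it is, lies 0.9 kcal/mol from the value computed in the conductor-like model of toluene.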